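A first look falls on the structures: `C[C:7](=[O:6])/[CH:5]=[CH:1]\[O:8][C:4](=O)c1ccncc1>>C/[C:7]([O:6][C:4](=O)c1ccncc1)=[CH:5]/[CH:1]=[O:8]`. The forecaster reasoned at once that the acyl group on O8 would migrate across the bridge of three carbons to O6. The step drawn here, read from left to right, is a 1,5-shift of an acyl group between the two oxygens of an enol ester of a 1,3-dicarbonyl compound.

What can be read off the drawing before anything is estimated? C4 is the carbonyl carbon that bears the pyridine ring, and on the left it is bonded to O8. On the right it is bonded to O6. O6-C4 forms and O8-C4 breaks. C7, C5 and C1 link the two oxygens, and C7 carries the methyl group. In the same step C7-C5 rises to a double bond and C1-O8 rises to a double bond. O6-C7 drops to a single bond and C5-C1 drops to a single bond. The left side has a free methyl ketone, and the right side has a free aldehyde.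

What has to be known next is how the transition state looks and how high it lies. The forecaster pictured C4 with partial bonds to both oxygens at the transition state. It reasoned that charge would be relayed through the bridge as O6 attacked C4 and O8 departed. The forecaster judged that the two enol esters would be close in energy. It concluded that the transition state should be central, with O6-C4 and O8-C4 of similar length. It thought that the aldehyde side would be slightly less stabilized than the ketone side. The forecaster expected O8-C4 to be a little shorter than O6-C4 for that reason, but this mistakenly runs Hammond's postulate backwards: a less stable product points to a later transition state, with O8-C4 the longer bond. The forecaster assumed that forcing the ester into the ring would cost energy. It reasoned that this cost would count in the height of the barrier.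

What, then, does the calculation place at the saddle point? The optimised structure has a single imaginary frequency of 400i cm-1. Take the bond that forms: it ends at an O6-C4 distance of 1.38 Å at the product end of the path, and the transition state has an O6-C4 distance of 1.73 Å at the transition state. The forecast of 1.98 Å for O6-C4 was 0.25 Å too long. Now the bond that breaks: it starts from an O8-C4 distance of 1.38 Å at the reactant end of the path, and the transition state has an O8-C4 distance of 1.73 Å at the transition state. The forecast of 1.92 Å for O8-C4 was 0.19 Å too long.

Lengths leave one question open: how far has each bond come? By bond order is meant the Wiberg bond order in the IAO basis, by charge the IAO charge, at B3LYP-D3(BJ)/def2-SVP. The transition state carries an O6-C4 bond order of 0.49 at the transition state and an O8-C4 bond order of 0.49. O6-C4 stands at 49% of its change in bond order, and O8-C4 stands at 50% of its change in bond order. The pair shows a synchronicity of 0.98 at the transition state. As to where the saddle point stands along the path, the blind forecast that the transition state would be central holds: the saddle point is central.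

What of the bonds in the bridge? The transition state has a C7-C5 bond order of 1.34 at the transition state and a C5-C1 bond order of 1.40. Beside them come an O6-C7 bond order of 1.40 and a C1-O8 bond order of 1.42. Do the two bonds at C4 keep pace along the way? Along the path O8-C4 and O6-C4 change together. Is there any halt on the path? The path runs in one stage.

That leaves the energies, and a sceptic asks on what footing they stand. Energies are given in electronic energy at ωB97M-V/def2-TZVP//B3LYP-D3(BJ)/def2-SVP in the gas phase, unless something else is named, and a barrier is counted from the reactant at its lowest located minimum. The balance between the two sides comes out as a 5.4 kcal/mol reaction energy in electronic energy between the separate, relaxed molecules of the two sides at ωB97M-V/def2-TZVP//B3LYP-D3(BJ)/def2-SVP in the gas phase. For the height of the climb the calculation gives a barrier in electronic energy above the reactant at its lowest located minimum at ωB97M-V/def2-TZVP//B3LYP-D3(BJ)/def2-SVP in the gas phase that comes to 19.1 kcal/mol. The blind forecast of 27.0 kcal/mol for the barrier in electronic energy above the reactant at its lowest located minimum at ωB97M-V/def2-TZVP//B3LYP-D3(BJ)/def2-SVP in the gas phase was 7.9 kcal/mol too high.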